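Groups first, straight off the drawing: `C/[C:9](C(=O)C(F)(F)F)=[S+:5]\[O-:6].C[C:7]#[C:2]Br>>C[C@:9]1(C(=O)C(F)(F)F)[S:5][O:6][C:7](C)=[C:2]1Br`. C9 carries a methyl group and a carbonyl group, and that carbonyl carbon in turn carries a trifluoromethyl group. C9 is double-bonded to S5, which has a formal positive charge and holds O6, with a formal negative charge. On the other molecule, C7 carries a methyl group and C2 carries a bromine atom, and these two carbons share a triple bond. Partner A is `C/[C:9](=[S+:5]\[O-:6])C(=O)C(F)(F)F`, which bears S5, O6 and C9, and partner B is `C[C:7]#[C:2]Br`, which bears C2 and C7.

As drawn, from left to right, this step is a 1,3-dipolar cycloaddition of a sulfine (a thiocarbonyl oxide) to an alkyne. This sulfine has two forms, and this step starts from the one with the larger group on carbon across from the oxygen; its barrier and reaction energy count from that form alone.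

Now the bookkeeping. Two bonds form: C9-C2 and O6-C7. The product is a ring of five atoms, running C9, S5, O6, C7, C2 and back to C9. In that ring C9-S5 drops to a single bond, and C2-C7 is drawn as a double bond, with the bromine on C2 and the methyl group on C7. C9 is a stereocentre in the product as drawn, carrying its methyl group, its carbonyl group, S5 and C2.

That leaves several things open. Is there an intermediate between the two ends, or does a single saddle point connect them? How far have the two new bonds come at the saddle point, and how much of the old bonding remains? Which partner gives electrons to which? How high is the climb, and where does the step end?

Geometry comes first. The optimised structure has C9-C2 at 2.29 Å and O6-C7 at 2.16 Å at the transition state, whereas the product has C9-C2 measuring 1.51 Å at the product end of the path and O6-C7 measuring 1.36 Å. This structure carries a single imaginary frequency of 412i cm-1. The path runs in one stage.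

For how far the bonds have come, a convention is needed: charges are IAO charges and bond orders are Wiberg bond orders in the IAO basis, at B3LYP-D3(BJ)/def2-SVP. The bond order of C9-C2 at the transition state, 0.30, and that of O6-C7, 0.29, are about the same. The two forming bonds have made 28% of their change in bond order on average at the transition state, and the calculation reports a synchronicity of 0.95 at the transition state. As for the old bonding, the structure carries a bond order of 1.27 for C9-S5 at the transition state, a bond order of 2.38 for C2-C7 and a bond order of 1.17 for S5-O6. The saddle point is early.

On to the flow of electrons. Each partner has a HOMO and a LUMO, and there are two gaps to compare. The gap from the HOMO of partner B to the LUMO of partner A at B3LYP-D3(BJ)/def2-SVP, 3.1 eV, is smaller than the gap from the HOMO of partner A to the LUMO of partner B at B3LYP-D3(BJ)/def2-SVP, 8.1 eV. Counting charge across the two molecules, partner B has given up 0.07 e of charge at the transition state, and partner A has taken up 0.07 e of charge at the transition state. Atom by atom, the path starts with O6 with a charge of -0.74 e at the reactant end of the path and arrives at O6 with a charge of -0.67 e at the transition state.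

Last comes the energy. The level is ωB97M-V/def2-TZVP//B3LYP-D3(BJ)/def2-SVP in the gas phase, the energies are given in electronic energy and a barrier is counted from the complex of the two partners, unless something else is named. The climb to the saddle point comes out as a barrier of 30.4 kcal/mol at ωB97M-V/def2-TZVP//B3LYP-D3(BJ)/def2-SVP in the gas phase, in electronic energy, above the complex of the two partners. As for where the step ends, the calculation gives a -49.1 kcal/mol reaction energy at ωB97M-V/def2-TZVP//B3LYP-D3(BJ)/def2-SVP in the gas phase, in electronic energy, between the minima at the two ends of the path.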